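The forecaster saw the drawn structures, the list of bonds that change, and the method that would be used. It saw no energy, no distance and no bond order. Everything it said had to come from the way the atoms are joined.

What do the structures show? The reaction is `[CH:9]#[N+:3][NH-:4].CCO[C:1]#[CH:5]>>CCO[c:1]1[nH:4][n:3][cH:9][cH:5]1`. To name the two molecules, partner A is `[CH:9]#[N+:3][NH-:4]`, which bears N3, N4 and C9, and partner B is `[CH:5]#[C:1]OCC`, which bears C1 and C5. In partner A the three heavy atoms stand in a row, C9 joined to N3 and N3 joined to N4, with a formal positive charge drawn on N3 and a formal negative charge on N4. In partner B the ethoxy group stands on C1, and C5 bears a hydrogen. The product `CCO[c:1]1[cH:5][cH:9][n:3][nH:4]1` is a ring of five atoms. To make it, C9-C5 forms and N4-C1 forms, and no bond is broken outright.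

How did the forecaster argue toward a barrier? The forecaster reasoned that partner A is a small, unstabilised and highly reactive species. It thought that the oxygen lone pair feeds into the triple bond of partner B and makes that partner ready to react. The climb from the separated molecules should therefore be low, in the forecaster's view.

Where on the path would the saddle point lie? The forecaster expected a strongly exothermic reaction, since it reasoned that two strong bonds are made and a stable ring closes. A low climb joined to such a release of energy should place the transition state early, and both new bonds would still be long there.

Which of the two distances would be the shorter one? The forecaster argued that the oxygen pushes donor character onto C5, while it thought that C1 takes on positive character. It pictured C9 as the best accepting site of partner A, and it thought of N4 as the nucleophilic end. The pairing of C9 with C5 should be the stronger match, the forecaster reasoned, so it expected that contact to be the tighter of the two. The contact of N4 with C1 was expected to trail, with the greater distance.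

Now to the calculation, beginning with the geometry. At the saddle point the reacting atoms form a ring of five atoms. The optimised structure has C9-C5 at 2.43 Å at the transition state. The forecast of 2.20 Å for C9-C5 came out 0.23 Å too short. For scale, the same pair of atoms ends as C9-C5 at 1.42 Å at the product end of the path.

What of the other new contact? The saddle point shows N4-C1 at 2.33 Å at the transition state. On this distance, the forecast of 2.50 Å for N4-C1 came out 0.17 Å too long. The guess that C9-C5 would be the tighter contact did not hold, since N4-C1 is the shorter of the two at the saddle point. In the finished ring one finds N4-C1 at 1.36 Å at the product end of the path.

How far have the bonds come by then? A word on definitions is needed: bond orders are Wiberg bond orders in the IAO basis and charges are IAO charges, at B3LYP-D3(BJ)/def2-SVP. By that count, C9-C5 stands at 16% of its change in bond order at the transition state, and N4-C1 stands at 15% of its change in bond order. Set side by side, the bond order of C9-C5 at the transition state, 0.21, and that of N4-C1, 0.19, are about the same. The bonds already present in the two partners have moved as well: the computed values are a C5-C1 bond order of 2.53 at the transition state, a C9-N3 bond order of 2.15 and an N3-N4 bond order of 1.50. As for the course of the path, along the path the bonds change in one stage.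

How much charge passes between the partners? In the calculation, partner A has given up 0.06 e of charge at the transition state, and partner B has taken up 0.06 e of charge at the transition state.

Where does all this put the saddle point? For the two new bonds, the two forming bonds have made 16% of their change in bond order on average at the transition state. Regarding its position, the blind forecast that the transition state would be early holds: this is an early transition state.

How high is the climb? The convention comes before the number: unless something else is named, an energy here is an electronic energy with zero-point energy at ωB97M-V/def2-TZVP on geometries from B3LYP-D3(BJ)/def2-SVP in the gas phase, and a barrier is counted from the separated molecules. The whole reaction has a reaction energy in electronic energy with zero-point energy between the separate, relaxed molecules of the two sides at ωB97M-V/def2-TZVP//B3LYP-D3(BJ)/def2-SVP in the gas phase that comes to -112.0 kcal/mol. For the step itself the calculation finds a barrier of 10.5 kcal/mol in electronic energy with zero-point energy above the separated molecules at ωB97M-V/def2-TZVP//B3LYP-D3(BJ)/def2-SVP in the gas phase. The blind forecast of 10.0 kcal/mol for the barrier in electronic energy with zero-point energy above the separated molecules at ωB97M-V/def2-TZVP//B3LYP-D3(BJ)/def2-SVP in the gas phase came out 0.5 kcal/mol too low, which counts as a hit.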